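At the reactant end of the path every bond stands as drawn: `Br[c:3]1nc[cH:7][n:5][n:4]1.COc1ccc(C[C:1]#[CH:6])cc1>>COc1ccc(C[c:1]2[cH:7]cn[c:3](Br)[cH:6]2)cc1.[N:5]#[N:4]`. The first reactant is a six-membered ring holding three nitrogen atoms, with a bromine on one ring carbon. That carbon is C3. C3 is bonded to N4, N4 to N5 and N5 to C7, and C7 carries a hydrogen. The second reactant is a terminal alkyne: C6 carries a hydrogen, and C1 carries a methylene group linked to a benzene ring with a methoxy group. Two bonds form, C3-C6 and C7-C1, and two break, C3-N4 and N5-C7. N4 and N5 leave as dinitrogen. The other product is a six-membered ring with a single nitrogen atom, still carrying the bromine and the methylene-linked benzene ring. As drawn, from left to right, this step is a Diels-Alder reaction of a triazine or pyridazine with an alkyne in which dinitrogen leaves in the same kinetic step. From the saddle point the path followed at this level leads down to the aromatic ring and dinitrogen; at the bicyclic adduct's geometry, far below the saddle point, it crosses a nearly flat shelf, falling only a little, without stopping at a minimum: on this path cycloaddition and loss of dinitrogen are one step.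

What follows is electronic energy at B3LYP-D3(BJ)/def2-SVP in the gas phase, with each barrier counted from the complex of the two partners, wherever nothing else is named. By bond order is meant the Wiberg bond order in the IAO basis. The atoms to watch are C3 and C7 in the ring, with C6 and C1 of the alkyne. 2% into the stretch of the path in which the bonds change, the electronic energy at B3LYP-D3(BJ)/def2-SVP in the gas phase stands at 19.4 kcal/mol above the complex of the two partners; C3-C6 is 2.44 Å long (bond order 0.10), C7-C1 is 2.47 Å long (0.09), C3-N4 is 1.34 Å long (1.37), N5-C7 is 1.34 Å long (1.42).

How high does the path go above the complex of the two partners? The calculation finds a 28.1 kcal/mol barrier at B3LYP-D3(BJ)/def2-SVP in the gas phase, in electronic energy, above the complex of the two partners. Beside it stands a 28.8 kcal/mol barrier at ωB97M-V/def2-TZVP//B3LYP-D3(BJ)/def2-SVP in the gas phase, in electronic energy, above the complex of the two partners.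

Where along the stretch does that saddle point come? The transition state comes at 15% of the stretch of the path in which the bonds change.

How far have the bonds come at that place? Early or late is judged here by the bond orders: on average the four forming and breaking bonds have come 21% of their way at the transition state (early under 40%, late over 60%), which makes it early; the place on the way, in per cent of the stretch, is a second measure.

Do C3-C6 and C7-C1 form together or one after the other? Along the path C3-C6 and C7-C1 change together. Which of them has come further at the transition state? C3-C6 and C7-C1 are about equally far along at the transition state.

And the two ring bonds that break, C3-N4 and N5-C7: how do they stand at the transition state? At the transition state, C3-N4 and N5-C7 are about equally far along.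

How do the forming bonds and the breaking bonds relate along the path? Along the path C3-C6 changes before C3-N4, and along the path C7-C1 changes before N5-C7. Along the path C3-C6 changes before N5-C7, and along the path C3-N4 lags behind C7-C1.

At what places on the stretch does each bond reach the middle of its change? C3-C6 reaches half of its change at 25% of the stretch of the path in which the bonds change, and C7-C1 reaches half of its change at 27% of that stretch. C3-N4 reaches half of its change at 69% of that stretch, and N5-C7 reaches half of its change at 70% of that stretch. The path runs in two stages through a single transition state, with no minimum between them.

The bonds to read now are C3-N4 and N5-C7 in the ring, beside C3-C6 and C7-C1. 99% into the stretch of the path in which the bonds change, the electronic energy at B3LYP-D3(BJ)/def2-SVP in the gas phase stands at 60.5 kcal/mol below the complex of the two partners; C3-C6 is 1.42 Å long (bond order 1.30), C7-C1 is 1.42 Å long (1.30), C3-N4 is 2.34 Å long (0.08), N5-C7 is 2.29 Å long (0.09). From the point at 99% of that stretch the energy has 34.6 kcal/mol yet to fall to the minimum at the product end of the path. The step has a -95.1 kcal/mol reaction energy at B3LYP-D3(BJ)/def2-SVP in the gas phase, in electronic energy, between the minima at the two ends of the path.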